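Which bonds have to be made and broken between the labelled atoms of `Cl[C:5](=[CH2:6])[CH:3]=[O:1].CCO[CH:2]=[CH2:4]>>CCO[C@H:2]1[CH2:6][C:5](Cl)=[CH:3][O:1][CH2:4]1`, and what barrier does the calculation give for this step?

The step drawn here, read from left to right, is a hetero-Diels-Alder reaction of a heterodiene with an alkene.

Two bonds have to be made, and no bond breaks outright. C6-C2 forms, joining the two molecules carbon to carbon. O1-C4 forms, joining them oxygen to carbon. Four further bonds change their order as drawn. C6-C5 drops to a single bond, C3-O1 drops to a single bond, C2-C4 drops to a single bond, and C5-C3 rises to a double bond.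

The heterodiene `[CH2:6]=[C:5](Cl)[CH:3]=[O:1]` is an aldehyde with the four-atom chain O1, C3, C5, C6. C3 carries the aldehyde hydrogen and is double-bonded to O1. C5 carries a chlorine atom, stands between C3 and C6, and is double-bonded to C6, a methylene end with two hydrogens. The alkene `[CH2:4]=[CH:2]OCC` is ethyl vinyl ether. Its C2 carries one hydrogen and the ethoxy group, attached through the ether oxygen, and its C4 is a methylene end with two hydrogens. C2 and C4 are joined by the double bond. The pairing of the ends is fixed by the drawing: the methylene end C6 meets the ethoxy-bearing C2, and O1 meets the methylene end C4.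

The product `CCO[C@@H:2]1[CH2:4][O:1][CH:3]=[C:5](Cl)[CH2:6]1` holds a new six-membered ring with one oxygen, O1, which now bears C3 and C4. C2 now bears the ethoxy group, one hydrogen, C6 and C4, and is drawn as a stereocentre. The chlorine stays on C5, which now carries the one double bond of the ring, to C3.

Barriers from the separated molecules, in electronic energy, in the gas phase, on geometries optimised at B3LYP-D3(BJ)/def2-SVP. This step's numbers are for its exo transition state.

From B3LYP/def2-SVP to B3LYP-D3(BJ)/def2-SVP this step's barrier goes from 32.8 kcal/mol to 24.8 kcal/mol: by -8.0 kcal/mol.

Among the 153 steps of its class computed alike the median move is -7.4 kcal/mol; between -8.5 kcal/mol and -6.5 kcal/mol lie eight of ten: this step lies inside that span.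

The barrier at B3LYP/def2-SVP with the class's median added came within 1.1 kcal/mol of the barrier at B3LYP-D3(BJ)/def2-SVP in eight of ten or more of these steps: allow for as much on a next step of the class.

On this step itself 32.8 kcal/mol with the median added gives 25.4 kcal/mol, 0.6 kcal/mol from the 24.8 kcal/mol at B3LYP-D3(BJ)/def2-SVP: within that allowance.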